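Question: in the step `c1cncc([C:4]#[C:1][CH2:3][B:7]2OCCO2)c1.[CH2:6]=[O:2]>>c1cncc([C:4](=[C:1]=[CH2:3])[CH2:6][O:2][B:7]2OCCO2)c1`, which bonds change, and how does this step stand in its class?

Answer: C4-C6 and B7-O2 have to be made, and C3-B7 has to be broken. The step drawn here, read from left to right, is a propargylboration of an aldehyde, in which the far end of the triple bond takes the carbonyl carbon over a ring of six. Two molecules stand on the left. One is an alkyne whose triple bond runs between C4 and C1. C4 carries a pyridine ring, attached through the beta carbon of that ring, and C1 carries the methylene carbon C3. C3 is bonded to B7, and B7 is a member of a ring of five atoms, made up of the boron, two oxygens and two methylene carbons. The other molecule is formaldehyde, with C6 as its carbon, two hydrogens on C6, and O2 as its oxygen. One molecule stands on the right, an allene with the chain C3, C1, C4. C3 is the methylene end of that chain. C4 bears the pyridine ring and a methylene group, C6, which is joined to O2. The boron passes from C3 to O2, and B7 then has three oxygens around it: O2 and the two of its ring. In the drawing, C1-C3 rises to a double bond and O2-C6 drops to a single bond. C4-C1, a triple bond on the left, stands as a double bond on the right.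

The geometries come from B3LYP-D3(BJ)/def2-SVP and stay the same at both levels; electronic energies in the gas phase are used throughout; by reaction energy is meant the difference between the separate, relaxed molecules of the two sides. At M06-2X/def2-TZVP this step's reaction energy is -47.1 kcal/mol; at ωB97M-V/def2-TZVP it is -45.3 kcal/mol; the shift is +1.8 kcal/mol. In this class, with 48 steps counted, the shift has a median of +1.8 kcal/mol, eight of ten from +1.3 kcal/mol to +2.3 kcal/mol; this step, one of those counted, lies inside that span. On a further step of the class, the class's rule gives that step's reaction energy at ωB97M-V/def2-TZVP as the one at M06-2X/def2-TZVP plus 1.8 kcal/mol, with a margin of 0.5 kcal/mol, that span's farthest reach from its median; that margin is on the change of level alone. Worked on this step, -47.1 kcal/mol plus 1.8 kcal/mol makes -45.3 kcal/mol: the value at ωB97M-V/def2-TZVP, to the tenth; if the 1.8 kcal/mol is left out, the gap comes to 1.8 kcal/mol.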